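A: The step runs `[RhH:3]<-1(<-[C-]#[O+])(<-[C-:4]#[O+])(<-[P](C(C)C)(C(C)C)C(C)C)<-[CH2:2]=[CH:1]1[C@@](O)(CC(O)=O)CCO>>[Rh:3](<-[P](C(C)C)(C(C)C)C(C)C)([C@@H:1]([C@](CC(O)=O)(O)CCO)[CH3:2])(<-[C-:4]#[O+])<-[C-]#[O+]`. As drawn, C2-H3 forms, and Rh3-H3 and Rh3-C2 break.

B: What happens here is an insertion of an alkene into a rhodium-hydrogen bond that gives the branched alkyl.

A: In the starting complex Rh3 holds triisopropylphosphine and two carbon monoxide ligands. The metal also carries H3 and the alkene, held side-on through C1 and C2. C1 bears a carbon with a hydroxyl group, an arm ending in a carboxylic acid and a hydroxyethyl arm.

B: In the drawn product, C1 sits on Rh3 and C2 has become a methyl group that includes the former H3. The alkene starts turned across the bond from Rh3 to H3 and must line up on the way.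

A: Both energies and geometries were taken from a neural network potential named OrbMol v2.

B: One arrangement of the ligands was computed.

A: Only this step of the cycle was calculated. A forecaster wrote first, with the structures, the kind of step and a remark on the starting form in hand, and no number.

B: The forecaster took the metal for a saturated hydride, roughly a trigonal bipyramid, with the alkene in the equatorial plane and H3 axial. It reasoned that bringing C2 and H3 into one plane with the metal paid part of the barrier, as the rotation weakened back-donation that the carbon monoxide ligands already competed for. It judged the unsaturated alkyl product poorly stabilised, and so placed the saddle point fairly late in energy but not very late in geometry. It began from the easy hydride transfer of a simple terminal alkene, then added a little for the metal landing on C1, beside a fully substituted carbinol carbon and next to the bulky phosphine. It saw hydride delivery to the unhindered terminal C2 as sterically easy. It gave the hydroxyl and acid arms little credit, reasoning that any weak hydrogen bonds were already present in the starting minimum. At the saddle it pictured Rh3-H3 stretched only modestly and the hydrogen still well away from C2, in a compact transfer with a slight agostic touch.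

A: OrbMol v2 approximates ωB97M-V/def2-TZVPD, and a small network trained at that level on like steps corrected its electronic energies.

B: Take the energy first, then the atoms.

A: Energies are gas-phase electronic energy, counted from the starting minimum.

B: The path passes over a saddle point 16.1 kcal/mol above the start.

A: The path started from a single initial conformer.

B: The guess for the barrier, 14.0 kcal/mol, ended up 2.1 kcal/mol too low.

A: The end minus the start comes to 0.8 kcal/mol, and the two count as level. Now for the hydrogen on its way.

B: Rh3-H3 goes from 1.56 Å in the first minimum to 1.62 Å at the saddle point. The forecast of 1.65 Å for Rh3-H3 at the transition state ended up 0.03 Å too long.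

A: At the transition state C2-H3 is 1.58 Å, in the second minimum 1.09 Å. On C2-H3 at the saddle point the forecaster offered 1.68 Å, which is 0.10 Å too long.

B: Rh3-C2 measures 2.23 Å at the saddle, and Rh3-C1 is 2.12 Å at the saddle point.

A: C1-C2 moves from 1.39 Å in the first minimum to 1.43 Å at the transition state and to 1.53 Å in the second minimum. Rh3-C4 is 1.97 Å in the transition structure, against 1.93 Å in the first minimum and 1.89 Å in the second minimum.

B: At the transition state the angle Rh3-H3-C2 comes to 89°, and the angle C1-Rh3-H3 measures 76° at the transition state.

A: The electronic energies include no zero-point energy, while a hydrogen moves in this step.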